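What barrier does the step `Br[C:1]#[N+:7][O-:6].CS(=O)(=O)[C:5](C)=[CH2:9]>>CS(=O)(=O)[C@@:5]1(C)[C:1](Br)=[N:7][O:6][CH2:9]1` face, and what does its transition state look like?

The forecaster reasoned that the methylsulfonyl group would leave the alkene electron-poor. As drawn, from left to right, this step is a 1,3-dipolar cycloaddition of a nitrile oxide to an alkene. Partner A is `[O-:6][N+:7]#[C:1]Br`, which bears C1, O6 and N7, and partner B is `[CH2:9]=[C:5](C)S(C)(=O)=O`, which bears C5 and C9.

Read off the drawing, C1 carries the bromine and is triply bonded to N7, and N7 is bonded to O6. C5 carries the methyl group and the methylsulfonyl group and is doubly bonded to the methylene end C9. Two bonds form, C1-C5 and O6-C9, and they close a five-membered ring of C1, N7, O6, C9 and C5. C5-C9 drops to a single bond. C1-N7 is drawn double in the product, and C1 keeps its bromine there.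

The forecaster argued that the filled orbital of partner A would meet the empty orbital of partner B. That empty orbital should be concentrated on C9, and the filled one should be largest on O6. The O6-C9 contact should therefore be somewhat advanced. C5 would become a quaternary centre carrying a methyl group and a sulfonyl group, so the approach of C1 to C5 should be harder. The forecaster concluded that C1-C5 would be slightly longer than O6-C9 at the transition state. The electron-poor alkene should help the barrier, but the quaternary centre should add to its cost. Both forming bonds should still be long. The forecaster judged that the transition state would be central.

The answer starts with the shape of the path. The path has a single stage, and the saddle point has a single imaginary frequency of 385i cm-1. C1-C5 makes up 59% of the stretching of the two forming bonds in the imaginary mode, and O6-C9 makes up 41% of the stretching of the two forming bonds in the imaginary mode.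

How far apart are the reacting atoms at the saddle point? The optimised structure has a C1-C5 distance of 2.30 Å at the transition state. The forecast of 2.32 Å for C1-C5 came out 0.02 Å too long, which counts as a hit. The other contact stands at an O6-C9 distance of 2.19 Å. The forecast of 2.26 Å for O6-C9 came out 0.07 Å too long, which counts as a hit. For scale, the ring closes with a C1-C5 distance of 1.52 Å at the product end of the path and an O6-C9 distance of 1.44 Å.

How much bonding has developed at that point? For this question, charges are IAO charges and bond orders are Wiberg bond orders in the IAO basis, at B3LYP-D3(BJ)/def2-SVP. The bond order of C1-C5 at the transition state, 0.26, and that of O6-C9, 0.27, are about the same. The three other bonds of the ring have a C1-N7 bond order of 2.07 at the transition state, a C5-C9 bond order of 1.61 and an O6-N7 bond order of 1.41.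

What do the charges on the reacting atoms do? O6 carries -0.38 e on O6 at the reactant end of the path and -0.27 e on O6 at the transition state. C1 carries -0.16 e on C1 at the reactant end of the path and -0.12 e on C1 at the transition state. Across the two molecules, the saddle point has a net charge of 0.01 e on partner A at the transition state and a net charge of -0.01 e on partner B at the transition state.

Now the progress of the two new bonds. C1-C5 has covered 27% of the way to its product bond order at the transition state, and O6-C9 has covered 28% of the way to its product bond order. At the transition state, O6-C9 and C1-C5 are about equally far along, and along the path O6-C9 and C1-C5 change together. The two forming bonds have made 27% of their change in bond order on average at the transition state. For the position of the saddle point on the path, the blind forecast that the transition state would be central does not hold: the transition state is early.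

What remains is the energy. Unless the sentence names something else, read every energy as electronic energy with zero-point energy at ωB97M-V/def2-TZVP on geometries from B3LYP-D3(BJ)/def2-SVP in the gas phase and every barrier as measured from the separated molecules. Over the whole step the calculation gives a reaction energy of -52.5 kcal/mol in electronic energy with zero-point energy between the separate, relaxed molecules of the two sides at ωB97M-V/def2-TZVP//B3LYP-D3(BJ)/def2-SVP in the gas phase. The climb to the saddle point comes out as a 10.7 kcal/mol barrier in electronic energy with zero-point energy above the separated molecules at ωB97M-V/def2-TZVP//B3LYP-D3(BJ)/def2-SVP in the gas phase. The blind forecast of 14.0 kcal/mol for the barrier in electronic energy with zero-point energy above the separated molecules at ωB97M-V/def2-TZVP//B3LYP-D3(BJ)/def2-SVP in the gas phase came out 3.3 kcal/mol too high.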